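Let us look at what sits on the reacting atoms in `Cl[C:6]#[N+:4][O-:2].O=C(OCc1ccccc1)[CH:5]=[CH2:8]>>O=C(OCc1ccccc1)[C@H:5]1[O:2][N:4]=[C:6](Cl)[CH2:8]1`. C6 carries a chlorine and is triply bonded to N4, and N4 carries the formally negative O2. On the other partner the benzyl ester group sits on C5, and next to it C8 is a bare methylene end. Reading across the arrow, C6-C8 forms, O2-C5 forms, C8-C5 drops to a single bond, and a five-membered ring closes.

As drawn, from left to right, this step is a 1,3-dipolar cycloaddition of a nitrile oxide to an alkene.

The forecaster reasoned that the chlorine on C6 would help the barrier slightly and, mistakenly, that the benzyl ester would be a remote spectator, though the ester's carbonyl sits on C5 and is conjugated with the alkene. It reasoned that the step would trade a carbon-carbon pi bond and a carbon-nitrogen pi bond for two sigma bonds. It expected a strongly exothermic step, and it thought that the loss of the dipole's charge separation would add to the driving force.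

One convention first: unless something else is named, an energy here is an electronic energy at ωB97M-V/def2-TZVP on geometries from B3LYP-D3(BJ)/def2-SVP in the gas phase, and a barrier is counted from the separated molecules. We begin with the bare climb to the saddle point, and the calculation finds a barrier of 6.4 kcal/mol in electronic energy above the separated molecules at ωB97M-V/def2-TZVP//B3LYP-D3(BJ)/def2-SVP in the gas phase. As for the height of that saddle point, the blind forecast of 13.0 kcal/mol for the barrier in electronic energy above the separated molecules at ωB97M-V/def2-TZVP//B3LYP-D3(BJ)/def2-SVP in the gas phase was 6.6 kcal/mol too high.

Now we walk along the kinds of energy. The next entry is a barrier of 7.1 kcal/mol in electronic energy with zero-point energy above the separated molecules at ωB97M-V/def2-TZVP//B3LYP-D3(BJ)/def2-SVP in the gas phase. The enthalpy of activation is the difference in enthalpy between the saddle point and the starting molecules, the heat taken up in reaching the saddle point at constant pressure. For this step we have a barrier of 6.3 kcal/mol in enthalpy above the separated molecules at ωB97M-V/def2-TZVP//B3LYP-D3(BJ)/def2-SVP in the gas phase. Free energy comes next, with a barrier of 20.1 kcal/mol in free energy (harmonic, 1 atm) above the separated molecules at ωB97M-V/def2-TZVP//B3LYP-D3(BJ)/def2-SVP in the gas phase. Treating the low modes after Grimme gives a barrier of 20.0 kcal/mol in free energy (low modes after Grimme, 1 atm) above the separated molecules at ωB97M-V/def2-TZVP//B3LYP-D3(BJ)/def2-SVP in the gas phase. The final move is to the molar standard state, which leaves a barrier of 18.1 kcal/mol in free energy (low modes after Grimme, 1 M) above the separated molecules at ωB97M-V/def2-TZVP//B3LYP-D3(BJ)/def2-SVP in the gas phase.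

Where do we count from? Taking the other starting point, we get a barrier of 14.1 kcal/mol in electronic energy above the complex of the two partners at ωB97M-V/def2-TZVP//B3LYP-D3(BJ)/def2-SVP in the gas phase. Its free-energy counterpart is a barrier of 15.2 kcal/mol in free energy (low modes after Grimme, 1 M) above the complex of the two partners at ωB97M-V/def2-TZVP//B3LYP-D3(BJ)/def2-SVP in the gas phase. Counted from the complex of the two partners the barrier in electronic energy at B3LYP-D3(BJ)/def2-SVP in the gas phase is 9.6 kcal/mol higher than counted from the separated molecules. The depth of the complex is no sharp number here: in a double-zeta basis close partners borrow each other's basis functions, and that lowers both the complex and the transition state by a few kcal/mol against the separated molecules.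

Where does the step lead? We land on a reaction energy in electronic energy between the minima at the two ends of the path at ωB97M-V/def2-TZVP//B3LYP-D3(BJ)/def2-SVP in the gas phase that comes to -50.4 kcal/mol. We also note a reaction energy in electronic energy between the minima at the two ends of the path at B3LYP-D3(BJ)/def2-SVP in the gas phase that comes to -41.5 kcal/mol. We then have a reaction energy in electronic energy between the separate, relaxed molecules of the two sides at ωB97M-V/def2-TZVP//B3LYP-D3(BJ)/def2-SVP in the gas phase that comes to -58.1 kcal/mol. The blind forecast of -46.0 kcal/mol for the reaction energy in electronic energy between the separate, relaxed molecules of the two sides at ωB97M-V/def2-TZVP//B3LYP-D3(BJ)/def2-SVP in the gas phase was 12.1 kcal/mol too high.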